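Let us read the changing bonds straight off the drawing: `Cl[C:4]1=[CH:6]C[CH:9]=[CH:2]1.FC(F)(F)[CH:5]=[O:3]>>FC(F)(F)[C@@H:5]1[C@H:6]2C[C@H:9]([CH:2]=[C:4]2Cl)[O:3]1`. A five-membered ring with two double bonds and a chlorine meets an aldehyde that carries a trifluoromethyl group. Two bonds form, C6-C5 and C9-O3, and a bicyclic ether with one oxygen-containing bridge results. To fix the names, partner A is `Cl[C:4]1=[CH:6]C[CH:9]=[CH:2]1`, which bears C2, C4, C6 and C9, and partner B is `[O:3]=[CH:5]C(F)(F)F`, which bears O3 and C5. For the path itself, at the reactant end of the path the two partners lie side by side in one complex.

Atom by atom, the IAO charge, at B3LYP-D3(BJ)/def2-SVP, in e at the reactant end of the path, then at the transition state, then at the product end: C6 -0.19, -0.15, -0.13; C4 -0.02, 0.03, -0.01; C2 -0.16, -0.16, -0.18; C9 -0.12, 0.00, 0.09; C5 0.21, 0.11, 0.04; O3 -0.33, -0.47, -0.41.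

O3 is the carbonyl oxygen of partner B, bonded in the drawing to C5 alone, and on the way to the transition state O3 has become more negative by 0.14 e: the largest such shift among the labelled atoms. C9 is the ring carbon of partner A that stands next to the methylene group and receives the oxygen; the largest shift toward positive charge among the labelled atoms on the way to the transition state is C9's: 0.12 e.

Bond by bond, the Wiberg order (IAO basis, at B3LYP-D3(BJ)/def2-SVP) at the reactant end of the path, the transition state, the product end: C6-C5 0.03, 0.51, 0.95; C9-O3 0.01, 0.26, 0.90; C4-C2 1.12, 1.37, 1.82; C6-C4 1.71, 1.30, 1.00; C2-C9 1.80, 1.48, 1.00; C5-O3 1.94, 1.45, 0.98.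

C6 is the other ring carbon beside the methylene group, bonded also to the chlorine-bearing C4, and C5 is the aldehyde carbon that holds the trifluoromethyl group. We put the two new bonds side by side on the board, and of the bonds that form or break, C6-C5, which forms, has come furthest at the transition state, 52% of its change in bond order, and C9-O3, which forms, least, 29%.

Both molecules are bent out of their own shapes when the six reacting atoms meet in the endo ring: to reach its shape at the transition state partner A needs 20.0 kcal/mol of electronic energy and partner B 15.5 kcal/mol at B3LYP-D3(BJ)/def2-SVP in the gas phase: the larger part of the distortion is partner A's. Against that cost of the ring diene and the aldehyde, the calculation sets an electronic interaction energy of -29.4 kcal/mol between the two distorted partners at the transition state at B3LYP-D3(BJ)/def2-SVP in the gas phase.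

The Wiberg orders of an atom's own changing bonds, summed at the reactant end of the path, then at the transition state, then at the product end: O3 (C9-O3 and C5-O3): 1.95, 1.71, 1.88, with its lowest value at the transition state; C9 (C9-O3 and C2-C9): 1.81, 1.74, 1.90, with a value at the transition state that is neither its lowest nor its highest by as much as 0.10.

For the ring closure through C6-C5 and C9-O3 we write down what the computation yields, a 10.9 kcal/mol barrier in electronic energy above the separated molecules at ωB97M-V/def2-TZVP//B3LYP-D3(BJ)/def2-SVP in the gas phase.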